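`O=c1o[cH:7][cH:4][cH:3][cH:5]1.Cc1ccc([CH:6]=[CH2:9])cc1>>Cc1ccc([C@H:6]2[C@@H:5]3C(=O)O[C@@H:7]([CH:4]=[CH:3]3)[CH2:9]2)cc1`

`O=c1o[cH:7][cH:4][cH:3][cH:5]1.Br[CH:6]=[CH2:9]>>O=C1O[C@@H:7]2[CH:4]=[CH:3][C@H:5]1[C@@H:6](Br)[CH2:9]2`

The pair shown is made of two reactions of a single class: from left to right as drawn, a Diels-Alder reaction of a 2-pyrone with an alkene each time.

Same in both the 4-methylphenyl member and the bromo member: the left-hand side holds the pyrone, with C7 bonded to the ring oxygen and C5 bonded to the carbonyl carbon, plus one alkene, whose double bond joins C6 to C9, the methylene end. The right-hand side of each member is a single bicyclic lactone.

Two new bonds appear: C5-C6 forms and C7-C9 forms. A new six-membered ring closes through C5, C6, C9, C7, C4 and C3, and the carbonyl carbon and ring oxygen now bridge C5 and C7. No bond between two atoms is lost outright; what goes are three double bonds. C4-C7 drops to a single bond, C5-C3 drops to a single bond, and C6-C9 drops to a single bond. C3-C4 rises to a double bond.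

The one changed group sits on C6, on both sides of the arrow. In the 4-methylphenyl member, C6 carries a benzene ring, with the methyl group at the ring position opposite the attachment point. In the bromo member, C6 carries a bromine atom. So the group stands directly on an atom whose bonds change. On the right-hand side, C6 is bonded to C5 and C9, which puts the group's first atom one atom away from each. The methyl group of the 4-methylphenyl member lies further off.

In the solvent model no structure is relaxed again: reactants and products stand as optimised in the gas phase; either member's reaction energy is a difference between the separate, relaxed molecules of the two sides: right-hand side less left-hand side; the reaction energies compared are electronic ones, from the single level B3LYP-D3(BJ)/def2-SVP; lower means further towards the negative; at 1.0 kcal/mol or less apart, two reaction energies are too close to call.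

In the gas phase the 4-methylphenyl member shows a reaction energy of -23.3 kcal/mol, the bromo member one of -27.5 kcal/mol; the bromo member's reaction energy is the lower of the two, by 4.2 kcal/mol.

For the reaction energy in a conductor-like polarizable continuum model of toluene the calculation returns -22.8 kcal/mol for the 4-methylphenyl member and -27.3 kcal/mol for the bromo member: a difference of 4.5 kcal/mol, and the bromo member lies lower.

The bromo member's reaction energy less the 4-methylphenyl member's equals the energy of an exchange on paper, in which the bromo member's reaction runs forwards and the 4-methylphenyl member's backwards.

The step from the gas phase to the conductor-like model of toluene changes the reaction energy of the 4-methylphenyl member by +0.5 kcal/mol and that of the bromo member by +0.2 kcal/mol: the difference goes from -4.2 kcal/mol to -4.5 kcal/mol, a change of 0.3 kcal/mol.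

The count for this class covers 178 pairs built from 125 reactions: one reaction energy shifts by 0.5 kcal/mol and a pair's difference by 0.2 kcal/mol (median sizes); in eight pairs out of ten the difference changes by 0.4 kcal/mol at most; ranking is possible in the gas phase for 124 pairs: in the conductor-like model of toluene the ranking comes out the same in 120, opposite in none, too close to call in 4; this pair was itself counted.

Given a further pair from this class, the difference in the conductor-like model of toluene can be put equal to the one in the gas phase, a rule that is off by 0.4 kcal/mol or less eight times out of ten; the ranking is kept in 120 of 124 ranked pairs; single reaction energies are shifted at least twice as much, 0.5 kcal/mol against 0.2 kcal/mol in the median; agreement between the two settings is counted; the accuracy of the continuum model is a separate matter.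

In this pair the difference changes by 0.3 kcal/mol, within the rule's 0.4 kcal/mol; and the bromo member keeps the lower reaction energy from the gas phase to the conductor-like model of toluene.

How often such an estimate holds was counted on some computed cases of the class; for further cases it may hold less often.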